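`CO[c:4]1[cH:9][cH:5]o[cH:7]1.CN(C)C(=O)C[CH:6]=[O:1]`

The question is how high the barrier of this step stands, and how far that number moves with the level of theory and the medium. In the five-membered furan ring, the methoxy group sits on C4. C7 lies between C4 and the ring oxygen, C5 stands on the other side of that oxygen, and C9 joins C5 to C4. In the aldehyde, the carbonyl carbon C6 bears a methylene group, and that methylene carries the dimethylamide group. As drawn, the step reads `CO[c:4]1[cH:9][cH:5]o[cH:7]1.CN(C)C(=O)C[CH:6]=[O:1]>>CO[C:4]1=[CH:9][C@@H:5]2O[C@H:7]1[C@@H:6](CC(=O)N(C)C)[O:1]2`.

As drawn, from left to right, this step is a hetero-Diels-Alder reaction of a diene with a heterodienophile.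

Two new bonds form, C7-C6 and C5-O1. In the same step C4-C9 rises to a double bond, while C7-C4, C9-C5 and C6-O1 each drop to a single bond. The reacting atoms form a ring of six atoms at the transition state, in an exo arrangement.

The forecaster reasoned that the methoxy group would push electron density into the furan ring. The forecaster assumed that the aldehyde would be only mildly polarised with no catalyst present. The barrier should therefore be that of an ordinary uncatalysed cycloaddition, somewhat lowered by the methoxy group. The forecaster reasoned that the furan ring would pay a price for giving up its special ring stability. A carbon-oxygen double bond was thought to be costlier to give up than a carbon-carbon one, so the two new single bonds should recover less. The vinyl ether and the acetal of the product should still keep the step downhill.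

For the numbers, what follows is electronic energy at ωB97M-V/def2-TZVP on geometries from B3LYP-D3(BJ)/def2-SVP in the gas phase, with each barrier counted from the separated molecules, wherever nothing else is named. The climb to the saddle point comes to a barrier of 16.2 kcal/mol at ωB97M-V/def2-TZVP//B3LYP-D3(BJ)/def2-SVP in the gas phase, in electronic energy, above the separated molecules. The blind forecast of 27.0 kcal/mol for the barrier in electronic energy above the separated molecules at ωB97M-V/def2-TZVP//B3LYP-D3(BJ)/def2-SVP in the gas phase was 10.8 kcal/mol too high.

Level by level, one set of structures, the saddle point and the minima on both sides as optimised at B3LYP-D3(BJ)/def2-SVP, gives a barrier in electronic energy above the separated molecules in the gas phase of 14.6 kcal/mol at B3LYP-D3(BJ)/def2-SVP, 20.7 kcal/mol at B3LYP/6-31G(d), 16.3 kcal/mol at M06-2X/6-311+G(d,p), 17.8 kcal/mol at M06-2X/def2-TZVP and 16.2 kcal/mol at ωB97M-V/def2-TZVP. Measured against the level of the geometries, from B3LYP-D3(BJ)/def2-SVP to B3LYP/6-31G(d)//B3LYP-D3(BJ)/def2-SVP the barrier, counted from the separated molecules, rises by 6.1 kcal/mol; both barriers are in electronic energy in the gas phase. A second shift belongs here: from B3LYP-D3(BJ)/def2-SVP to M06-2X/6-311+G(d,p)//B3LYP-D3(BJ)/def2-SVP the barrier, counted from the separated molecules, rises by 1.7 kcal/mol; both barriers are in electronic energy in the gas phase. A third completes the set: from B3LYP-D3(BJ)/def2-SVP to M06-2X/def2-TZVP//B3LYP-D3(BJ)/def2-SVP the barrier, counted from the separated molecules, rises by 3.2 kcal/mol; both barriers are in electronic energy in the gas phase.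

Last comes the medium: going from the gas phase to a conductor-like polarizable continuum model of acetonitrile at B3LYP-D3(BJ)/def2-SVP, in electronic energy, moves the barrier, counted from the separated molecules, by 0.6 kcal/mol: the two values count as about the same. Next, going from the gas phase to the SMD (solvation model based on density) continuum model of acetonitrile at B3LYP-D3(BJ)/def2-SVP, in electronic energy, moves the barrier, counted from the separated molecules, by 0.9 kcal/mol: the two values count as about the same. The second solvent comes up in the same way: going from the gas phase to a conductor-like polarizable continuum model of toluene at B3LYP-D3(BJ)/def2-SVP, in electronic energy, moves the barrier, counted from the separated molecules, by 0.3 kcal/mol: the two values count as about the same. Likewise, going from the gas phase to the SMD (solvation model based on density) continuum model of toluene at B3LYP-D3(BJ)/def2-SVP, in electronic energy, moves the barrier, counted from the separated molecules, by 0.9 kcal/mol: the two values count as about the same.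

The step has a 3.6 kcal/mol reaction energy at ωB97M-V/def2-TZVP//B3LYP-D3(BJ)/def2-SVP in the gas phase, in electronic energy, between the minima at the two ends of the path. The path carries an 11.4 kcal/mol reaction energy at B3LYP-D3(BJ)/def2-SVP in the gas phase, in electronic energy, between the minima at the two ends of the path. The step shows a -5.3 kcal/mol reaction energy at ωB97M-V/def2-TZVP//B3LYP-D3(BJ)/def2-SVP in the gas phase, in electronic energy, between the separate, relaxed molecules of the two sides. The blind forecast of -4.0 kcal/mol for the reaction energy in electronic energy between the separate, relaxed molecules of the two sides at ωB97M-V/def2-TZVP//B3LYP-D3(BJ)/def2-SVP in the gas phase was 1.3 kcal/mol too high, which counts as a hit.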